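On seeing `[NH2:3][C:4](=[O:1])CO[CH:7]=[O:6]` and `[H]/[N:3]=[C:4]1/CO[C@H:7]([OH:6])[O:1]1`, the forecaster thought of an addition inside one molecule. It pictured the amide oxygen O1 attacking the formate carbon C7 while a proton is passed along.

What do the drawn structures require? O1-C7 forms and closes a ring of five atoms. N3-H3 breaks, and O6-H3 forms, so that O6 becomes a hydroxyl oxygen. N3-C4 rises to a double bond, C4-O1 drops to a single bond, and C7-O6 drops to a single bond. The six reacting atoms H3, N3, C4, O1, C7 and O6 make up a ring at the transition state.

How high should the barrier be? The forecaster reasoned that O1 would be a poor nucleophile and that C7 would be only a middling electrophile. It thought that a ring of six atoms should be easier on the proton than a shift through four centres. Even so, the forecaster judged that an addition to a carbonyl group with a proton moving in the same event should cost a good deal of energy.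

Where should the transition state lie? The forecaster argued that trading two carbonyl groups for an imine and an orthoester-like ring should cost energy. It reasoned that the transition state should therefore look like the product.

What lengths should go with that? The forecaster expected the new ring bond to be far on its way to closing, though still incomplete. The proton was expected roughly midway between nitrogen and oxygen, a shade closer to the oxygen.

Now the calculation, starting with geometry. The saddle point shows 1.02 Å for O6-H3 and 2.27 Å for O1-C7 and 1.93 Å for N3-H3 at the transition state. For reference, the calculation gives O6-H3 measuring 0.97 Å at the product end of the path and O1-C7 measuring 1.44 Å.

How far has each bond changed? Here the charges are IAO charges and the bond orders are of Wiberg's kind, in the IAO basis, at B3LYP-D3(BJ)/def2-SVP. By that count, N3-H3 stands at 88% of its change in bond order at the transition state, and O6-H3 stands at 83% of its change in bond order. For the ring bond, O1-C7 stands at 23% of its change in bond order. As for the sequence, along the path O6-H3 changes before O1-C7, and along the path the bonds change in one stage.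

What does the climb cost? For the energies, what follows is electronic energy at M06-2X/def2-TZVP on geometries from B3LYP-D3(BJ)/def2-SVP in the gas phase wherever nothing else is named, with each barrier counted from the minimum at the reactant end of the path. The calculation gives a barrier of 60.1 kcal/mol in electronic energy above the minimum at the reactant end of the path at M06-2X/def2-TZVP//B3LYP-D3(BJ)/def2-SVP in the gas phase. Across the whole step it gives a reaction energy of 16.3 kcal/mol in electronic energy between the minima at the two ends of the path at M06-2X/def2-TZVP//B3LYP-D3(BJ)/def2-SVP in the gas phase.

The guesses can now be taken one at a time. On the height: the blind forecast of 40.0 kcal/mol for the barrier in electronic energy above the minimum at the reactant end of the path at M06-2X/def2-TZVP//B3LYP-D3(BJ)/def2-SVP in the gas phase came out 20.1 kcal/mol too low.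

On the proton's new bond: the blind forecast of 1.25 Å for O6-H3 at the transition state came out 0.23 Å too long.

On the ring bond: the forecast of 1.80 Å for O1-C7 came out 0.47 Å too short.

On the place of the saddle point along the path: the blind forecast that the transition state would be late holds: the transition state is late.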